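`C([C@@H]([N:7]1CCN(CC1)c1cc(C(F)(F)F)ccc1)C)NC(c1ccccn1)=O.[CH2:6]([Br:2])C=C`

A: Take the bonds N7-C6 and C6-Br2 in `C([C@@H]([N:7]1CCN(CC1)c1cc(C(F)(F)F)ccc1)C)NC(c1ccccn1)=O.[CH2:6]([Br:2])C=C>>c1ccnc(c1)C(=O)NC[C@H](C)[N+:7]1(CCN(c2cc(C(F)(F)F)ccc2)CC1)[CH2:6]C=C.[Br-:2]`. N7-C6 forms and C6-Br2 breaks.

B: What do the drawn structures say about N7 and Br2?

A: In the reactant N7 is a ring nitrogen bearing three carbons. In the product it bears four carbons and a formal positive charge, and Br2 stands alone as bromide.

A: The step is a substitution of halide by a tertiary amine.

B: Then what is open? How high is the saddle point, in which kind of energy, and counted from where? Can one number answer all of that?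

A: One saddle point can carry several numbers, so we fix the convention. For the numbers here, barriers count from the separated molecules, in gas-phase electronic energy, if nothing else is said.

A: Energies and structures were produced by OrbMol v2 (a neural network potential).

A: On that convention the step has a barrier that comes to 21.9 kcal/mol above the isolated molecules, in electronic energy. The path was followed from one initial conformer.

B: What happens to that number with a different kind of energy?

A: Free energy (298 K, 1 atm, Grimme's treatment of low modes) instead of electronic energy raises the barrier counted from the separate molecules by 15.7 kcal/mol.

B: What is that treatment of low modes?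

A: Each vibration's entropy lies between that of a harmonic oscillator and that of a free rotor, the softer vibrations lying nearer the rotor, while zero-point energy and enthalpy stay harmonic.

B: And the barrier itself on that scale?

A: The calculation places the step at a barrier that comes to 37.6 kcal/mol above the separate molecules, in free energy.

B: Two partners meet in this step. Does the count have a second zero?

A: It does. For the same saddle point the calculation also has a barrier that comes to 26.5 kcal/mol above the complex of both partners, in electronic energy.

B: How far apart do those two zeros lie?

A: Counting from the two partners' complex instead of the separate molecules puts 4.6 kcal/mol on the electronic barrier.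

B: And with free energy on that second zero?

A: There the step has a barrier that comes to 29.8 kcal/mol above the partners' complex, in free energy. The potential imitates ωB97M-V with def2-TZVPD.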